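`C[C:1]#[N+:4][O-:6].COC[C:2](C(=O)OC)=[CH2:9]`

A methyl group sits on C1 of acetonitrile oxide, `C[C:1]#[N+:4][O-:6]`, and C1 is joined by a triple bond to N4, which in turn carries O6. The formal charges of this molecule are positive on N4 and negative on O6, and the chain C1, N4, O6 has three atoms, with C1 and O6 as its two ends. The partner is an acrylate methyl ester, `COC[C:2](C(=O)OC)=[CH2:9]`, whose carbon-carbon double bond joins C2 to C9. Two groups stand on C2: the methyl ester group and a methoxymethyl group. C9 is a methylene end, with two hydrogens and no other substituent.

The two ends of the chain add across this double bond. C1-C2 forms at the substituted carbon of the acrylate, and O6-C9 forms at its methylene end, both in the same step. C1-N4 drops to a double bond, and C2-C9 drops to a single bond.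

The product, `COC[C@:2]1(C(=O)OC)[C:1](C)=[N:4][O:6][CH2:9]1`, is an isoxazoline, a five-membered ring that runs from C2 through C1, N4, O6 and C9 back to C2. The formal charges are gone from N4 and O6, which now stand side by side as the ring's nitrogen and oxygen. The methyl group stays on C1, next to N4 in the ring. The methyl ester group and the methoxymethyl group both stay on C2, which now carries four carbon substituents and no hydrogen, and is a stereocentre, drawn in one configuration. C9 is the ring's methylene carbon, between C2 and O6.

This reaction's class has a card, which rests on 48 reactions of our own computing; each is, as drawn, a 1,3-dipolar cycloaddition of a nitrile oxide to an alkene, and has a path that joins its two ends; all of them are computed here along the path that bonds the substituted carbon of the alkene to the carbon end of the dipole, pair a nitrile oxide with a 1,1-disubstituted alkene, and vary in the group on the nitrile oxide's carbon and in the group on the acrylate carbon that bears the ester. The level is ωB97M-V/def2-TZVP//B3LYP-D3(BJ)/def2-SVP in the gas phase, the energies are electronic, and a barrier counts from the separated molecules. The card's barriers have a median of 11.9 kcal/mol; eight of ten lie between 9.2 kcal/mol and 14.7 kcal/mol. The card's test on itself: each member is left out in turn and given the median of the others; the mean absolute error is 1.8 kcal/mol, and 58% of the estimates lie within two kcal/mol. Left out in its turn, this reaction is given 11.9 kcal/mol. Calculated, the barrier is 11.6 kcal/mol. Against the card's middle eight tenths this barrier lies inside the span. At 0.3 kcal/mol too high, the estimate's miss is smaller than the card's mean error of 1.8 kcal/mol. At the saddle point, for C1-C2 the card's middle eight tenths run from 2.20 Å to 2.29 Å, the card's estimate is 2.24 Å, the calculated length 2.26 Å; for O6-C9 the card's middle eight tenths run from 2.11 Å to 2.25 Å, the card's estimate is 2.20 Å, the calculated length 2.10 Å. By how far its bonds have changed, this is an early transition state.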